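`C[C:1]([O:8][C@@H:6](c1ccccc1)[CH:5]=[CH2:9])=[CH2:3]`

Groups at the reacting atoms, as drawn: C1 carries a methyl group and O8 and is double-bonded to the methylene end C3, while C6 carries a phenyl group, a hydrogen, O8 and C5, the inner carbon of a vinyl group whose methylene end is C9: `C[C:1]([O:8][C@@H:6](c1ccccc1)[CH:5]=[CH2:9])=[CH2:3]>>C[C:1](=[O:8])[CH2:3][CH2:9]/[CH:5]=[CH:6]\c1ccccc1`. The step drawn here, read from left to right, is a Claisen-type [3,3]-sigmatropic rearrangement of an allyl vinyl or allyl aryl ether, sulfide or amine. So the starting molecule is an ether with two different arms on O8. One arm is an isopropenyl group, with C1 and C3 as its alkene carbons. The other arm is an allyl unit with the phenyl group on C6, the carbon bound to O8. C6 is a stereocentre, its four substituents being the phenyl group, the hydrogen, O8 and C5. C5 bears one hydrogen, and C9 bears two. Note the chain: C3, C1, O8, C6, C5, C9. Its two ends, C3 and C9, are both terminal carbons with two hydrogens each, and they are the atoms that join. C3-C9 forms and O8-C6 breaks. The other four bonds along that chain change order: C1-O8 rises to a double bond, C6-C5 rises to a double bond, C3-C1 drops to a single bond, and C5-C9 drops to a single bond. At the saddle point the six atoms C1, C3, C9, C5, C6 and O8 form a ring with a boat shape. The product is a ketone: C1 now bears O8 as its carbonyl oxygen, and the new C3-C9 link joins two methylene carbons. The new alkene C6-C5 has the phenyl group on C6, drawn cis to C9, and C6 is a stereocentre no longer. Counted from the reactant at its lowest located minimum: electronic energies, gas phase, geometries from B3LYP-D3(BJ)/def2-SVP throughout. Between B3LYP/def2-SVP and B3LYP-D3(BJ)/def2-SVP this step's barrier moves by -2.6 kcal/mol: from 30.8 kcal/mol to 28.2 kcal/mol. The class's own record, 2,091 steps computed alike: a median move of -3.3 kcal/mol, eight of ten from -5.2 kcal/mol to -1.6 kcal/mol: this step lies inside that span. What to allow for on a next step of this class computed alike: 1.9 kcal/mol around the barrier at B3LYP/def2-SVP with the class's median added, as in eight of ten or more of these steps. For this step the sum is 27.5 kcal/mol and the barrier at B3LYP-D3(BJ)/def2-SVP 28.2 kcal/mol: 0.7 kcal/mol apart, within the allowance.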